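`CS[C:6](=[S:2])[O:8][c:3]1ccc(C2CC2)cc1`

What is the barrier of this step, and how does the number depend on its starting point and on the level of theory?

C3-S2 has to form and C3-O8 has to break in `CS[C:6](=[S:2])[O:8][c:3]1ccc(C2CC2)cc1>>CS[C:6]([S:2][c:3]1ccc(C2CC2)cc1)=[O:8]`. The step drawn here, read from left to right, is a 1,3 shift of an aryl group from oxygen to sulfur in O-aryl thiono compounds. C3 is the ring carbon that changes partners, and the ring carries a cyclopropyl group para to it. In the drawing, O8 and S2 both stay bonded to C6: O8-C6 rises to a double bond, and C6-S2 drops to a single bond. One molecule goes in and one comes out, so there are two partners nowhere in this step.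

That leaves four questions. How high does the saddle point stand above the reactant? What number comes out when the count starts at the minimum on the reactant end of the path? What do other levels give on the same geometries? Where does the step end?

The level is ωB97M-V/def2-TZVP//B3LYP-D3(BJ)/def2-SVP in the gas phase, the energies are given in electronic energy and a barrier is counted from the reactant at its lowest located minimum, unless something else is named. On this convention the saddle point stands at a 42.7 kcal/mol barrier at ωB97M-V/def2-TZVP//B3LYP-D3(BJ)/def2-SVP in the gas phase, in electronic energy, above the reactant at its lowest located minimum.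

The starting point comes next. The minimum on the reactant end of the path is a zero of its own, and counting from it yields a 42.7 kcal/mol barrier at ωB97M-V/def2-TZVP//B3LYP-D3(BJ)/def2-SVP in the gas phase, in electronic energy, above the minimum at the reactant end of the path.

Now the level of theory, with the structures held as they are. With the saddle point and the minima on both sides kept as optimised at B3LYP-D3(BJ)/def2-SVP, the barrier in electronic energy above the reactant at its lowest located minimum in the gas phase comes to 41.1 kcal/mol at B3LYP-D3(BJ)/def2-SVP, 40.3 kcal/mol at B3LYP-D3(BJ)/6-31G(d), 38.8 kcal/mol at B3LYP-D3(BJ)/def2-TZVP, 46.4 kcal/mol at M06-2X/6-31G(d) and 42.7 kcal/mol at ωB97M-V/def2-TZVP.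

Three shifts can be read against the opening value of that series. Staying with the same functional, from B3LYP-D3(BJ)/def2-SVP to B3LYP-D3(BJ)/6-31G(d)//B3LYP-D3(BJ)/def2-SVP the barrier, counted from the reactant at its lowest located minimum, moves by 0.8 kcal/mol: the two values count as about the same; both barriers are in electronic energy in the gas phase. With the other basis set of that functional, from B3LYP-D3(BJ)/def2-SVP to B3LYP-D3(BJ)/def2-TZVP//B3LYP-D3(BJ)/def2-SVP the barrier, counted from the reactant at its lowest located minimum, falls by 2.3 kcal/mol; both barriers are in electronic energy in the gas phase. Changing both functional and basis set, from B3LYP-D3(BJ)/def2-SVP to M06-2X/6-31G(d)//B3LYP-D3(BJ)/def2-SVP the barrier, counted from the reactant at its lowest located minimum, rises by 5.3 kcal/mol; both barriers are in electronic energy in the gas phase.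

Last comes the end of the path. The step shows a -13.6 kcal/mol reaction energy at B3LYP-D3(BJ)/def2-SVP in the gas phase, in electronic energy, between the minima at the two ends of the path. The path has a -15.1 kcal/mol reaction energy at ωB97M-V/def2-TZVP//B3LYP-D3(BJ)/def2-SVP in the gas phase, in electronic energy, between the minima at the two ends of the path.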